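Let us put on the board what the forecaster could see, and what stayed hidden. Visible were the two drawn structures, `[H]/[N:1]=[CH:2]/[C:8](O)=[C:4]=[O:3]` and `O[C:8]([CH:4]=[O:3])=[C:2]=[NH:1]`, the list of bonds that change, and the method and medium asked for. Hidden was every number of the calculation.

We read the drawing ourselves. H2 sits on the imine carbon C2. C2 is joined to C8, which bears the hydroxyl group, and C8 is joined to the ketene carbon C4, which carries O3. In the step, C2-H2 breaks and C4-H2 forms. On the drawn structures C8-C2 rises to a double bond and C8-C4 drops to a single bond. The product has an aldehyde group at C4 and a cumulated carbon-nitrogen end at C2. The reacting atoms C2, C8, C4 and H2 close a ring of four atoms at the transition state.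

Now the forecast. The forecaster reasoned that a hydrogen shift through a four-membered ring should be costly, since the hydrogen would have to pass over the middle carbon with poor overlap at both ends. It thought that the ketene carbon would be electrophilic and that the hydroxyl group could feed electron density into the developing double bond. These helpers were expected to bring the barrier down somewhat, but the forecaster judged that the relief would not be dramatic. On the thermodynamics, the forecaster argued that trading a ketene for an aldehyde and an imine for a ketenimine should come close to thermoneutral. It concluded that no pull from the product side would displace the transition state, so it expected a central one. For the geometry, the forecaster pictured the hydrogen shared between the two carbons, and it expected the forming bond to be somewhat the longer of the two.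

We turn to the calculation, geometry before energy. Along the path, the path has a single stage. At the start the calculation gives a C2-H2 distance of 1.10 Å at the reactant end of the path, and for the new bond it gives a C4-H2 distance of 1.11 Å at the product end of the path. Between these two ends lies the saddle point, where the calculation gives 1.41 Å for C4-H2 and 1.47 Å for C2-H2 at the transition state. The guess that the forming bond would be the longer of the two at the saddle point does not hold.

How far have the bonds changed there? A word on conventions: the charges are IAO charges and the bond orders are of Wiberg's kind, in the IAO basis, at B3LYP-D3(BJ)/def2-SVP. The calculation gives a bond order of 0.43 for C4-H2 at the transition state and a bond order of 0.38 for C2-H2. Counted as progress, the two forming and breaking bonds have made 53% of their change in bond order on average. The carbon skeleton of the ring shows a bond order of 1.27 for C8-C2 and a bond order of 1.28 for C8-C4. For the whole set of changing bonds the calculation gives a synchronicity of 0.90 at the transition state.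

What does the hydrogen carry as it crosses? The calculation puts 0.12 e on H2 at the reactant end of the path, and then 0.04 e on H2 at the transition state.

Now we need energies, and one convention for them: unless something else is named, an energy here is an electronic energy at ωB97M-V/def2-TZVP on geometries from B3LYP-D3(BJ)/def2-SVP in the gas phase, and a barrier is counted from the minimum at the reactant end of the path. For the two ends the calculation gives a reaction energy of 1.8 kcal/mol in electronic energy between the minima at the two ends of the path at ωB97M-V/def2-TZVP//B3LYP-D3(BJ)/def2-SVP in the gas phase. For the climb to the four-membered ring it gives a 46.3 kcal/mol barrier in electronic energy above the minimum at the reactant end of the path at ωB97M-V/def2-TZVP//B3LYP-D3(BJ)/def2-SVP in the gas phase.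

With that on the board we go through the guesses, item by item. On the forming bond: the blind forecast of 1.48 Å for C4-H2 at the transition state came out 0.07 Å too long, which counts as a hit. On the breaking bond: the forecast of 1.42 Å for C2-H2 came out 0.05 Å too short, which counts as a hit. On the place of the saddle point along the path: the blind forecast that the transition state would be central holds: this is a central transition state. On the height: the blind forecast of 52.0 kcal/mol for the barrier in electronic energy above the minimum at the reactant end of the path at ωB97M-V/def2-TZVP//B3LYP-D3(BJ)/def2-SVP in the gas phase came out 5.7 kcal/mol too high.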